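What happens in the step `FC(F)(F)c1ccc(-c2cc[c:1]([N+:6]#[C-:3])cc2)cc1>>FC(F)(F)c1ccc(-c2cc[c:1]([C:3]#[N:6])cc2)cc1`, and how high is its barrier?

The bond C1-C3 has to be made and the bond C1-N6 has to be broken. Nothing else in the connectivity differs between the two sides, so one bond forms and one breaks. On the left, the ring carbon C1 carries N6, and N6 is joined by a triple bond to C3, a terminal carbon with N6 as its sole neighbour. As drawn, N6 bears a formal positive charge and C3 a formal negative one: this is an isocyano group, and the molecule is an aryl isocyanide. On the right, C1 carries C3, C3 is joined by a triple bond to N6, and N6 is the terminal atom: this is a cyano group, the molecule is an aryl nitrile, and no atom bears a formal charge. The triple bond between carbon and nitrogen is drawn on both sides of the arrow, with its two ends exchanged: the atom bound to C1 is nitrogen on the left and carbon on the right.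

The rest of the molecule is drawn alike on both sides. It is a biphenyl skeleton: two six-membered benzene rings joined by one carbon-carbon single bond. One ring bears the trifluoromethyl group para to that link. The other ring bears the reacting group at C1, also para to that link. Reactant and product are isomers: one molecule goes in, one comes out, and the step as drawn needs no partner. Read from the structures, the whole step is the exchange at C1 of a nitrogen neighbour for a carbon neighbour. What remains is the height of the saddle point between these two minima.

Each number in a solvent rests on single points at the gas-phase geometries, in electronic energy at B3LYP-D3(BJ)/def2-SVP, and is set against the gas phase; the barrier is counted from the minimum at the reactant end of the path; up to 0.5 kcal/mol counts as about the same. The calculation finds a barrier of 42.0 kcal/mol in the gas phase for this exchange at C1. For acetonitrile, the conductor-like model raises the barrier by 0.3 kcal/mol; SMD lowers it by 0.5 kcal/mol: both count as about the same as in the gas phase. For toluene, the conductor-like model raises the barrier by 0.2 kcal/mol; SMD lowers it by 0.3 kcal/mol: both count as about the same as in the gas phase. Acetonitrile and toluene leave the barrier about where the other does, 0.1 kcal/mol apart, both in the conductor-like model. Charges are IAO charges. The labelled atoms are the ring carbon C1 and the nitrogen N6 and carbon C3 of the isocyano group as drawn, and at them C1-C3 forms and C1-N6 breaks. The labelled atoms bear about as much charge, whatever its sign, at the transition state as at the reactant end of the path. Take 100 steps computed alike whose labelled atoms bear about as much charge, signs aside, at the transition state: acetonitrile in the conductor-like model lowers the barrier in 47 of them, leaves it about the same in 35 and raises it in 18; this step is among the 35 with about the same barrier; in SMD acetonitrile leaves this step's barrier about the same.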